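The question is how high the barrier is for the step that joins `[CH-:2]=[NH2+:3]` to `C/[CH:9]=C(\N)OC`, and how far that number differs from one level of theory to another.

Two bonds have to be made, C2-H9 and C2-C9, and one has to be broken, C9-H9. In addition, C2-N3 drops to a single bond. In `[CH-:2]=[NH2+:3]`, C2 and N3 are joined by a double bond, with a formal negative charge on C2 and a formal positive charge on N3. In `C/[CH:9]=C(\N)OC`, C9 is an alkene carbon that bears a methyl group and H9, and its partner in the double bond bears a methoxy group and an amino group. H9 leaves C9 for C2, and C2 binds C9 in its place. In the product `CO/C(N)=[C:9](/C)[CH2:2][NH2:3]`, C2 carries two hydrogens and the amino nitrogen N3, and no formal charges remain. The methyl, methoxy and amino groups of `C/C=C(\N)OC` are carried through as drawn.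

At the saddle point, three of the four named atoms, C2, H9 and C9, form a ring, and C2-N3 lies outside it. The saddle point and the minima on both sides were optimised at B3LYP-D3(BJ)/def2-SVP in the gas phase, and each other level is a single point on those geometries. What does going to each other level do to the barrier, and what does the barrier come to at each?

The level is B3LYP-D3(BJ)/def2-SVP in the gas phase and the energies are given in electronic energy, unless something else is named; a barrier is counted from the separated molecules.

Take the dispersion term to begin with. In the calculation, at B3LYP-D3(BJ)/def2-SVP, in electronic energy, the D3(BJ) dispersion term lowers the barrier, counted from the separated molecules, by 4.3 kcal/mol.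

The two remaining levels differ from the geometry's own in functional and in basis set, and they share one basis set. For the first of them, set against B3LYP-D3(BJ)/def2-SVP, M06-2X/def2-TZVP//B3LYP-D3(BJ)/def2-SVP raises the barrier, counted from the separated molecules, by 7.6 kcal/mol, both in electronic energy in the gas phase. For the second, set against B3LYP-D3(BJ)/def2-SVP, ωB97M-V/def2-TZVP//B3LYP-D3(BJ)/def2-SVP raises the barrier, counted from the separated molecules, by 8.2 kcal/mol, both in electronic energy in the gas phase.

Now the barriers themselves, in the same order of levels, with the geometry's own level at the head. In the calculation, with the saddle point and the minima on both sides kept as optimised at B3LYP-D3(BJ)/def2-SVP, the barrier in electronic energy above the separated molecules in the gas phase comes to 19.6 kcal/mol at B3LYP-D3(BJ)/def2-SVP, 23.9 kcal/mol at B3LYP/def2-SVP, 27.2 kcal/mol at M06-2X/def2-TZVP and 27.8 kcal/mol at ωB97M-V/def2-TZVP.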